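Which bonds change in the step `CCC/[C:4](C)=[S+:9]/[O-:2].FC[C:5]#[CH:6]>>CCC[C@@:4]1(C)[S:9][O:2][CH:6]=[C:5]1CF`, and how high is its barrier?

Start with the frontier orbitals of the two molecules, where partner A is `CCC/[C:4](C)=[S+:9]/[O-:2]`, which bears O2, C4 and S9, and partner B is `[CH:6]#[C:5]CF`, which bears C5 and C6. Partner A has the HOMO of partner A at -6.3 eV at B3LYP-D3(BJ)/def2-SVP and the LUMO of partner A at -1.7 eV at B3LYP-D3(BJ)/def2-SVP. Partner B has the HOMO of partner B at -7.8 eV at B3LYP-D3(BJ)/def2-SVP and the LUMO of partner B at 0.1 eV at B3LYP-D3(BJ)/def2-SVP. Which pair of orbitals lies closer in energy? The gap from the HOMO of partner B to the LUMO of partner A at B3LYP-D3(BJ)/def2-SVP, 6.0 eV, is smaller than the gap from the HOMO of partner A to the LUMO of partner B at B3LYP-D3(BJ)/def2-SVP, 6.5 eV.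

Now the structures. As drawn, from left to right, this step is a 1,3-dipolar cycloaddition of a sulfine (a thiocarbonyl oxide) to an alkyne. This sulfine has two forms, and this step starts from the one with the larger group on carbon across from the oxygen; its barrier and reaction energy count from that form alone. Two bonds must form, C4-C5 and O2-C6, closing a five-membered ring of C4, S9, O2, C6 and C5. C4 carries a methyl and a propyl group, C5 carries a fluoromethyl group and C6 a hydrogen. C4-S9 drops to a single bond, and the triple bond C5-C6 becomes a double bond.

How long are the forming bonds at the saddle point, and how far has each come? The optimised structure has a single imaginary frequency of 436i cm-1 and lengths of 2.35 Å for C4-C5 and 2.03 Å for O2-C6 at the transition state. Is there an intermediate on the way from the two partners to the product? The path has a single stage. To compare the progress of the bonds, note that charges are IAO charges and bond orders are Wiberg bond orders in the IAO basis, at B3LYP-D3(BJ)/def2-SVP. C4-C5 has covered 30% of the way to its product bond order at the transition state, and O2-C6 has covered 32% of the way to its product bond order. How do the two stand against each other? At the transition state, O2-C6 and C4-C5 are about equally far along. What of the bonds already present in the two partners? The saddle point has a C4-S9 bond order of 1.32 at the transition state, a C5-C6 bond order of 2.45 and an S9-O2 bond order of 1.12. Where does the structure lie between reactants and product? The saddle point is early, and on average the two forming bonds stand at 31% of their change in bond order at the transition state.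

How high is the climb to this point? The setting, unless another is named: electronic energy, PBE0-D3(BJ)/def2-TZVP//B3LYP-D3(BJ)/def2-SVP, the gas phase, with a barrier measured from the separated molecules. The calculation gives the step a barrier of 21.1 kcal/mol in electronic energy above the separated molecules at PBE0-D3(BJ)/def2-TZVP//B3LYP-D3(BJ)/def2-SVP in the gas phase. And where does the step end? It ends with a reaction energy of -52.1 kcal/mol in electronic energy between the separate, relaxed molecules of the two sides at PBE0-D3(BJ)/def2-TZVP//B3LYP-D3(BJ)/def2-SVP in the gas phase.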